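How do the nitrogen and the oxygen of this molecule lose their charges with one water molecule beside them, and how high is the climb?

Let us read the drawing together, atom by atom. The reaction is `C/C(F)=C(/[NH+:6]1CCCC1)[O-:3].[OH2:4]>>C/C(F)=C(/[N:6]1CCCC1)[OH:3].[OH2:4]`. On the left, N6 carries H6 and a formal positive charge, and O3 carries a formal negative charge. N6 and O3 stand on one and the same carbon. That carbon is double-bonded to a second carbon, which bears a fluorine and a methyl group. The saturated ring on the left has five atoms. The other partner is water, with O4 and H4 as the atoms that take part.

Now compare the two sides of the arrow. Two bonds form, H6-O4 and O3-H4. Two bonds break, H6-N6 and O4-H4. On the right, N6 has no hydrogen and no charge, and O3 holds the former H4 and has no charge. The water on the right is a new one in its atoms: it holds H6 where the water on the left held H4. The double bond, the fluorine, the methyl group and the ring stay as drawn. As drawn, from left to right, this step is a proton transfer step of an addition of a nitrogen nucleophile to a heterocumulene (the proton moves in the zwitterion over one relay molecule).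

Before we follow the path, we need to say what its numbers mean. The setting, unless another is named: electronic energy, B3LYP-D3(BJ)/ma-def2-SVP (with p functions on hydrogen), a conductor-like polarizable continuum model of water, with a barrier measured from the complex of the two partners; the geometries were optimised in that medium too. Charges are IAO charges and bond orders are Wiberg bond orders in the IAO basis.

Start with the two hydrogens H4 and H6 and the four bonds around them. 26% into the stretch of the path in which the bonds change, the electronic energy at B3LYP-D3(BJ)/ma-def2-SVP (with p functions on hydrogen) in a conductor-like polarizable continuum model of water stands at 3.0 kcal/mol above the complex of the two partners; H6-O4 is 1.56 Å long (bond order 0.17), O3-H4 is 1.45 Å long (0.23), H6-N6 is 1.06 Å long (0.71), O4-H4 is 1.03 Å long (0.64).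

Where does the transition state lie? The transition state comes at 48% of the stretch of the path in which the bonds change. How high does it stand? The calculation gives a barrier of 7.5 kcal/mol at B3LYP-D3(BJ)/ma-def2-SVP (with p functions on hydrogen) in a conductor-like polarizable continuum model of water, in electronic energy, above the complex of the two partners. Beside that figure stands a barrier of 8.3 kcal/mol at ωB97M-V/def2-TZVP//B3LYP-D3(BJ)/ma-def2-SVP (with p functions on hydrogen) in a conductor-like polarizable continuum model of water, in electronic energy, above the complex of the two partners.

Is this transition state early or late? Early or late is judged here by the bond orders: on average the four forming and breaking bonds have come 48% of their way at the transition state (early under 40%, late over 60%), which makes it central; the place on the way, in per cent of the stretch, is a second measure.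

And do the bonds change together or one after the other? Along the path H6-N6 lags behind O4-H4. O4-H4 reaches half of its change at 42% of the stretch of the path in which the bonds change, and H6-N6 reaches half of its change at 57% of that stretch.

Now watch H6 between N6 and O4, and H4 between O4 and O3, once more. 74% into the stretch of the path in which the bonds change, the electronic energy at B3LYP-D3(BJ)/ma-def2-SVP (with p functions on hydrogen) in a conductor-like polarizable continuum model of water stands at 1.3 kcal/mol above the complex of the two partners; H6-O4 is 1.02 Å long (bond order 0.67), O3-H4 is 1.00 Å long (0.68), H6-N6 is 1.57 Å long (0.21), O4-H4 is 1.55 Å long (0.18).

The path goes on beyond the point at 74% of that stretch: the energy there is still 2.7 kcal/mol above the minimum at the product end of the path. For the step as a whole, the calculation finds a -1.4 kcal/mol reaction energy at B3LYP-D3(BJ)/ma-def2-SVP (with p functions on hydrogen) in a conductor-like polarizable continuum model of water, in electronic energy, between the minima at the two ends of the path.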